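I start with what is drawn. The reactant is `N[C:8](N)([NH:6][CH3:7])[CH2:4]O`. C8 carries four groups: two amino groups, the nitrogen N6, and the carbon C4. C4 is a methylene that bears a hydroxyl group. N6 bears one hydrogen and the methyl carbon C7. H7 is one of the hydrogens on C7.

Now the products. One is `N[C-:8](N)[NH+:6]=[CH2:7]`, with a formal negative charge on C8 and a formal positive charge on N6. The other is `O[CH3:4]`. I list what must happen. C8-C4 breaks. C7-H7 breaks. C4-H7 forms. The reacting atoms H7, C7, N6, C8 and C4 make a ring of five atoms at the transition state.

What would one expect from the structures alone? The forecaster reasoned that the hydrogens on C7 are not acidic in the reactant and that C4 is not electrophilic. It reasoned that a direct transfer of H7 from the relaxed reactant would therefore be implausible. The forecaster expected the bond from C8 to C4 to stretch at the start, which should leave cationic character at C8 and carbanionic character at C4. The methyl hydrogens should then become acidic, and C4 should pull H7 away. The forecaster pictured a single transition state but a path that would run in two recognisable stages. The forecaster thought that the charged product would lie high in energy, so the transition state should come late. The forecaster argued that a charge-separating bond cleavage without a medium and a tight ring for the hydrogen transfer would both add to the barrier.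

I fix my conventions before I walk the path. On the energies, energies are given in electronic energy at B3LYP-D3(BJ)/def2-SVP in the gas phase, unless something else is named, and a barrier is counted from the minimum at the reactant end of the path. On the bonds, by bond order is meant the Wiberg bond order in the IAO basis, by charge the IAO charge.

I go to the reactant end and look at three things: the carbon-carbon distance, the methyl hydrogen, and the gap between H7 and C4. The calculation gives this much: 1% into the stretch of the path in which the bonds change, the electronic energy at B3LYP-D3(BJ)/def2-SVP in the gas phase stands at 23.6 kcal/mol above the minimum at the reactant end of the path; C4-H7 is 2.49 Å long (bond order 0.01), C8-C4 is 1.86 Å long (0.80), C7-H7 is 1.10 Å long (0.94).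

Next I ask about sequence. On that question, the blind forecast that C8-C4 would change before C4-H7 along the path holds: along the path C8-C4 changes before C4-H7. For the hydrogen I keep both of its bonds in view, and along the path C4-H7 and C7-H7 change together.

How many stages does that make? On the shape of the path, the blind forecast that the path would run in two stages does not hold: the path has a single stage.

Where is the top? According to the calculation, the transition state lies at 71% of the stretch of the path in which the bonds change. On its character, the blind forecast that the transition state would be late does not hold: judged by how far the bond changes have come, the transition state is central.

How high is it? The calculation gives a barrier of 63.4 kcal/mol in electronic energy above the minimum at the reactant end of the path at B3LYP-D3(BJ)/def2-SVP in the gas phase. On the same geometry it gives a barrier of 73.2 kcal/mol in electronic energy above the minimum at the reactant end of the path at ωB97M-V/def2-TZVP//B3LYP-D3(BJ)/def2-SVP in the gas phase. Against the estimate, the blind forecast of 50.0 kcal/mol for the barrier in electronic energy above the minimum at the reactant end of the path at B3LYP-D3(BJ)/def2-SVP in the gas phase came out 13.4 kcal/mol too low.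

I finish at the product end. I look at the same three bonds again, now with H7 on the side of C4. There, 98% into the stretch of the path in which the bonds change, the electronic energy at B3LYP-D3(BJ)/def2-SVP in the gas phase stands at 47.7 kcal/mol above the minimum at the reactant end of the path; C4-H7 is 1.12 Å long (bond order 0.86), C8-C4 is 2.96 Å long (0.02), C7-H7 is 2.03 Å long (0.09).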